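Which bonds have to be made and broken in `COC(=O)C[N+:8](=[CH2:9])[O-:5].COC[C:6]#[N:1]>>COC[C:6]1=[N:1][CH2:9][N:8](CC(=O)OC)[O:5]1`, and how high is the barrier of this step?

The step drawn here, read from left to right, is a 1,3-dipolar cycloaddition of a nitrone to a nitrile.

Two bonds have to be made: C9-N1 and O5-C6. Nothing comes apart as drawn, since every pair of atoms bonded on the left stays bonded on the right. C9-N8 drops to a single bond, and N1-C6 drops from a triple to a double bond. N8-O5 is drawn as a single bond on both sides of the arrow.

Now take the partners one at a time. The nitrone `[CH2:9]=[N+:8]([O-:5])CC(=O)OC` has a bare methylene end, C9, doubly bonded to N8. N8 carries a formal positive charge and O5 a formal negative charge, and the third substituent on N8 is a methylene linked to a methyl ester group. C9, N8 and O5 form a chain of three atoms, with C9 and O5 as its two ends.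

The nitrile `COC[C:6]#[N:1]` joins C6 and N1 by a triple bond. N1 is the terminal atom and bears no substituent, while C6 carries a methoxymethyl group. The pairing as drawn puts C9 on N1 and O5 on C6.

The product `COC[C:6]1=[N:1][CH2:9][N:8](CC(=O)OC)[O:5]1` holds one new ring of five atoms: O5, C6, N1, C9 and N8 in that order. C6 bears the methoxymethyl group and a double bond to N1, C9 is a methylene between N1 and N8, and N8 bears the ester arm. N8 and O5 are both neutral in this ring.

Electronic energies in the gas phase, barriers from the separated molecules; both levels on geometries from B3LYP-D3(BJ)/def2-SVP.

This step's barrier is 11.8 kcal/mol at B3LYP/def2-SVP and 3.3 kcal/mol at B3LYP-D3(BJ)/def2-SVP: it moves by -8.5 kcal/mol.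

That move has a median of -6.4 kcal/mol in its class (49 steps computed alike) and runs from -7.1 kcal/mol to -5.6 kcal/mol in eight of ten: this step lies under the lower end of that span.

For a next step of this class computed alike: add the class's median to the barrier at B3LYP/def2-SVP and allow for 0.8 kcal/mol: in eight of ten or more of these steps the sum lay that near the barrier at B3LYP-D3(BJ)/def2-SVP.

On this step itself 11.8 kcal/mol with the median added gives 5.4 kcal/mol, 2.1 kcal/mol from the 3.3 kcal/mol at B3LYP-D3(BJ)/def2-SVP: outside that allowance; taken as it is, the barrier at B3LYP/def2-SVP misses that at B3LYP-D3(BJ)/def2-SVP by 8.5 kcal/mol; this step is one of the 49 steps counted.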